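Question: for the cycloaddition of `CC[C:7]1=[CH:4][CH:5]=[CH:3]C1` with `N#C/[CH:6]=[CH:8]/Cl`, how high is the barrier at each of the three levels applied to one set of optimised structures?

Answer. The bonds change in a ring of six reacting atoms at the saddle point, made up of C7, C4, C5 and C3 from the cyclopentadiene and C6 and C8 from the alkene. The labelled reaction is `CC[C:7]1=[CH:4][CH:5]=[CH:3]C1.N#C/[CH:6]=[CH:8]/Cl>>CC[C@@:7]12C[C@@H:3]([CH:5]=[CH:4]1)[C@@H:8](Cl)[C@@H:6]2C#N`. C7 carries the ethyl group, C6 carries the cyano group and C8 carries the chlorine atom. Two bonds form: C7-C6 is a new bond, and C3-C8 is a new bond. Within the diene part, C7-C4 drops to a single bond and C5-C3 drops to a single bond, while C4-C5 rises to a double bond. In the alkene, C6-C8 drops to a single bond. The product `CC[C@:7]12[CH:4]=[CH:5][C@H:3](C1)[C@@H:8](Cl)[C@@H:6]2C#N` is a bicyclic molecule with a methylene bridge between C7 and C3. The located transition state is the exo one. The saddle point and the minima on both sides were optimised at B3LYP-D3(BJ)/def2-SVP in the gas phase, and every other level is a single point on those structures.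

What is open? How high is the barrier at the level of the geometries? What do the two other levels give for it? By how much does each differ from the level of the geometries, and in which direction?

The convention comes before any energy: barriers are counted from the separated molecules; unless something else is named they are given in electronic energy, in the gas phase, at B3LYP-D3(BJ)/def2-SVP.

For the barriers, keeping the structures of the saddle point and of the minima on both sides as B3LYP-D3(BJ)/def2-SVP gave them, the barrier in electronic energy above the separated molecules in the gas phase is 7.6 kcal/mol at B3LYP-D3(BJ)/def2-SVP, 13.6 kcal/mol at M06-2X/def2-TZVP and 15.6 kcal/mol at ωB97X-D/def2-TZVP.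

The reaction energies form a separate matter. At the level of the geometries the computed value is a reaction energy of -29.1 kcal/mol in electronic energy between the separate, relaxed molecules of the two sides at B3LYP-D3(BJ)/def2-SVP in the gas phase. The next level yields a reaction energy of -29.7 kcal/mol in electronic energy between the separate, relaxed molecules of the two sides at M06-2X/def2-TZVP//B3LYP-D3(BJ)/def2-SVP in the gas phase. The remaining level comes out with a reaction energy of -30.4 kcal/mol in electronic energy between the separate, relaxed molecules of the two sides at ωB97X-D/def2-TZVP//B3LYP-D3(BJ)/def2-SVP in the gas phase.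

Now the shifts of the barrier, in the same order of levels. Set against B3LYP-D3(BJ)/def2-SVP, M06-2X/def2-TZVP//B3LYP-D3(BJ)/def2-SVP raises the barrier, counted from the separated molecules, by 6.0 kcal/mol, both in electronic energy in the gas phase. Set against B3LYP-D3(BJ)/def2-SVP, ωB97X-D/def2-TZVP//B3LYP-D3(BJ)/def2-SVP raises the barrier, counted from the separated molecules, by 7.9 kcal/mol, both in electronic energy in the gas phase.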